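The question is what happens in the step `CC(=O)[N-:9][N+:7](C)=[CH2:6].N#C[CH:5]=[CH2:1]>>CC(=O)[N:9]1[N:7](C)[CH2:6][C@@H:5](C#N)[CH2:1]1` and how high its barrier is. In `[CH2:6]=[N+:7](C)[N-:9]C(C)=O` the methylene end C6 carries two hydrogens and is double-bonded to N7, which bears a methyl group and a positive formal charge. N7 is joined to N9, which bears an acetyl group and a negative formal charge. In `[CH2:1]=[CH:5]C#N` C5 bears one hydrogen and the cyano group, C1 is a methylene end with two hydrogens, and a double bond joins the two carbons. As drawn, from left to right, this step is a 1,3-dipolar cycloaddition of an azomethine imine to an alkene.

The reacting atoms of the azomethine imine are C6 and N9, the two ends of the chain that runs through N7. The reacting atoms of the alkene are C5 and C1. Two bonds form in this step. C6-C5 is the new carbon-carbon bond: the carbon with the cyano group joins the methylene end of the azomethine imine. N9-C1 is the new carbon-nitrogen bond: the methylene end of the alkene joins the nitrogen with the acetyl group. C6-N7 drops to a single bond, and C5-C1 drops to a single bond. The transition state of this step has the exo shape. The product `CC(=O)[N:9]1[CH2:1][C@H:5](C#N)[CH2:6][N:7]1C` has a new five-membered ring that holds both nitrogens side by side and carries no formal charges. In it N7 bears the methyl group, N9 the acetyl group, and C5 the cyano group and one hydrogen, which makes C5 a stereocentre as drawn.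

Gas phase, electronic energies, barriers from the separated molecules; the geometries come from B3LYP-D3(BJ)/def2-SVP. From B3LYP-D3(BJ)/def2-SVP to ωB97M-V/def2-TZVP this step's barrier goes from 2.1 kcal/mol to 7.1 kcal/mol: by +5.0 kcal/mol. The 95 steps of its class computed alike show +5.7 kcal/mol in the median for that change, eight of ten between +5.0 kcal/mol and +7.1 kcal/mol: this step lies at the lower edge of that span. The barrier at B3LYP-D3(BJ)/def2-SVP with the class's median added came within 1.4 kcal/mol of the barrier at ωB97M-V/def2-TZVP in eight of ten or more of these steps: allow for as much on a next step of the class. For this step too the sum came within the allowance: 7.8 kcal/mol, 0.7 kcal/mol from its barrier at ωB97M-V/def2-TZVP; with nothing added the two barriers lie 5.0 kcal/mol apart; this step is itself among the 95 steps counted.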